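`CC[S:7][O:9][CH2:2][C:3]#[C:4]C1CC1`

Look at the ring of five reacting atoms at the saddle point: S7, O9, C2, C3 and C4. Those five atoms are our subject today. Here is the reaction as drawn, with the labels on the reacting atoms: `CC[S:7][O:9][CH2:2][C:3]#[C:4]C1CC1>>CC[S@:7](=[O:9])[C:4](C1CC1)=[C:3]=[CH2:2]`.

What do you see on the left? An ethyl group on S7, then O9, then the methylene carbon C2, and C3 joined by a triple bond to C4, which carries the cyclopropyl ring. And on the right? S7 now holds C4 and a double bond to O9, while C2, C3 and C4 make up an allene. The step drawn here, read from left to right, is a [2,3]-sigmatropic rearrangement of a propargylic sulfenate to an allenyl sulfoxide.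

Which bonds must change? C4-S7 forms. C2-O9 breaks. C3-C2 rises to a double bond, and O9-S7 rises to a double bond. C4-C3 goes from a triple bond to a double bond. You can read all of that from the drawing, but how high is the barrier? And how far does that number differ from one level of theory to another?

The saddle point and the minima on both sides were optimised at B3LYP-D3(BJ)/def2-SVP in gas phase. Every other level you meet today is a single-point calculation on those structures. Unless something else is named, barriers are counted from the reactant at its lowest located minimum and given in electronic energy, in the gas phase, at B3LYP-D3(BJ)/def2-SVP.

What does each change of level do? Start with the level that keeps the basis set of the optimisation: in electronic energy in the gas phase, the change from B3LYP-D3(BJ)/def2-SVP to B3LYP/def2-SVP//B3LYP-D3(BJ)/def2-SVP raises the barrier, counted from the reactant at its lowest located minimum, by 3.4 kcal/mol. Next, keep the functional and change the basis set: in electronic energy in the gas phase, the change from B3LYP-D3(BJ)/def2-SVP to B3LYP-D3(BJ)/def2-TZVP//B3LYP-D3(BJ)/def2-SVP lowers the barrier, counted from the reactant at its lowest located minimum, by 5.4 kcal/mol. The final level changes both functional and basis set: in electronic energy in the gas phase, the change from B3LYP-D3(BJ)/def2-SVP to M06-2X/def2-TZVP//B3LYP-D3(BJ)/def2-SVP raises the barrier, counted from the reactant at its lowest located minimum, by 3.1 kcal/mol.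

So how high is the barrier itself at each level? Take them in the same order. The calculation starts us from a barrier that comes to 22.6 kcal/mol in electronic energy above the reactant at its lowest located minimum at B3LYP-D3(BJ)/def2-SVP in the gas phase. Then comes a barrier that comes to 26.0 kcal/mol in electronic energy above the reactant at its lowest located minimum at B3LYP/def2-SVP//B3LYP-D3(BJ)/def2-SVP in the gas phase. The third entry is a barrier that comes to 17.2 kcal/mol in electronic energy above the reactant at its lowest located minimum at B3LYP-D3(BJ)/def2-TZVP//B3LYP-D3(BJ)/def2-SVP in the gas phase. The final level yields a barrier that comes to 25.7 kcal/mol in electronic energy above the reactant at its lowest located minimum at M06-2X/def2-TZVP//B3LYP-D3(BJ)/def2-SVP in the gas phase.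

Now the other end of the path: where does the product lie against the reactant? Again you take the four levels in order. The optimisation level gives a 5.8 kcal/mol reaction energy in electronic energy between the reactant and the product, each at its lowest located minimum at B3LYP-D3(BJ)/def2-SVP in the gas phase. Beside it stands an 8.5 kcal/mol reaction energy in electronic energy between the reactant and the product, each at its lowest located minimum at B3LYP/def2-SVP//B3LYP-D3(BJ)/def2-SVP in the gas phase. The third computed value is a -5.2 kcal/mol reaction energy in electronic energy between the reactant and the product, each at its lowest located minimum at B3LYP-D3(BJ)/def2-TZVP//B3LYP-D3(BJ)/def2-SVP in the gas phase. And you close the list with a 1.1 kcal/mol reaction energy in electronic energy between the reactant and the product, each at its lowest located minimum at M06-2X/def2-TZVP//B3LYP-D3(BJ)/def2-SVP in the gas phase. By experiment this kind of rearrangement runs downhill, even where a calculation makes it uphill: in solution, propargylic sulfenates as a rule turn wholly into the allenyl sulfoxides.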